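Take the drawing and ask what stands on the reacting atoms: `C[CH:1]=O.N/[N:6]=[CH:9]\N>>C[C:1](=O)[C@@H:9](N)[NH:6]N`. In this step, as in every member of its class, a carbon-carbon bond forms, a hydrogen-nitrogen bond forms, a carbon-hydrogen bond breaks and a carbon-nitrogen double bond becomes a single bond; the members are steps that start from two molecules, all from a public data set and recomputed here. For the class it counts which bonds change and which of them share an atom, nothing else in the molecules; no member has more than 10 non-hydrogen atoms. What do you have on each side? One molecule is acetaldehyde, whose carbonyl carbon C1 carries a methyl group, the carbonyl oxygen and the hydrogen H1. The other is a chain of four non-hydrogen atoms: an amino group on C9, the double bond C9-N6, and a second amino group on N6, with one hydrogen as well on C9. Which bonds change? C1-H1 breaks and the H1-N6 bond forms, which hands the aldehyde hydrogen to N6. C1-C9 forms, and C9-N6 drops to a single bond. Where do the reacting atoms meet? At the saddle point C1, H1, N6 and C9 form a ring of four atoms. And what is new in the product? C1 is now a ketone carbon, bonded to C9. C9 is a stereocentre carrying four different groups: hydrogen, the amino group, N6 and the acetyl group. N6 is now an amine nitrogen carrying the former H1 as well as its amino group and C9. Gas phase, electronic energies, barriers from the separated molecules; the geometries come from B3LYP-D3(BJ)/def2-SVP. 44.7 kcal/mol at B3LYP-D3(BJ)/def2-SVP, 53.6 kcal/mol at ωB97M-V/def2-TZVP: this step's barrier moves by +8.9 kcal/mol between the two. Eight of ten of the 76 steps of its class computed alike show a move between +1.5 kcal/mol and +6.8 kcal/mol, with a median of +3.7 kcal/mol: this step lies over the upper end of that span. What to allow for on a next step of this class computed alike: 3.1 kcal/mol around the barrier at B3LYP-D3(BJ)/def2-SVP with the class's median added, as in eight of ten or more of these steps. This step itself: 44.7 kcal/mol at B3LYP-D3(BJ)/def2-SVP against 53.6 kcal/mol at ωB97M-V/def2-TZVP, 8.9 kcal/mol apart; with the median added 48.4 kcal/mol, 5.2 kcal/mol apart: outside the allowance. This step belongs to the 76 steps counted.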